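Student: How high is the barrier when the enol `C=C(O)C(=C)C(C)=O` rearranges to `[H]/[O+]=[C-]\CC(=C)C(C)=O`, and what does the transition state look like?

Tutor: Let us begin with what a forecaster thought on seeing only the two structures. The forecaster pictured a shift of a carbon group from one carbon of the enol double bond to its neighbour. To the forecaster the group on the move would bridge both carbons at the top of the path. The forecaster reasoned that the starting enol is a normally bonded, conjugated molecule, while the product was thought to be a hydroxycarbene of much poorer stability. It reasoned that the hydroxyl group should steady the carbene centre somewhat, and that the migrating group could support the bridged arrangement through its pi system. In the forecaster's view neither effect could make up for the lost carbon-carbon double bond. A very costly climb was therefore expected. The forecaster argued that such a costly step should have a late transition state, one looking like the carbene. The breaking bond was expected to be stretched a long way there, and the forming bond was expected to be already rather short.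

Before the numbers, read the drawing yourself. In the labelled reaction `C=[C:6](C(C)=O)[C:1]([OH:2])=[CH2:4]>>[H]/[O+:2]=[C-:1]\[CH2:4][C:6](=C)C(C)=O`, C6 is the carbon that carries the acetyl group and a methylene group. C1 carries the hydroxyl oxygen O2 and is double-bonded to the methylene carbon C4. In the step C1-C6 breaks and C6-C4 forms. C1-C4 drops to a single bond, and C1 is left with two neighbours, C4 and O2. At the transition state C1, C4 and C6 make up a three-membered ring, and O2 stands outside it.

Now the geometry of that ring. In the starting enol the calculation has C1-C6 measuring 1.48 Å at the reactant end of the path. At the saddle point the optimised structure shows C1-C6 measuring 1.62 Å at the transition state. On this bond, the forecast of 2.05 Å for C1-C6 was 0.43 Å too long. The other moving edge of the ring comes out as C6-C4 measuring 1.68 Å, and it ends as C6-C4 measuring 1.51 Å at the product end of the path. The blind forecast of 1.75 Å for C6-C4 at the transition state was 0.07 Å too long, which counts as a hit.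

Lengths are one way to ask how far the bonds have come; bond orders are another. A word on definitions: bond orders are Wiberg bond orders in the IAO basis and charges are IAO charges, at B3LYP-D3(BJ)/def2-SVP. The saddle point has a C6-C4 bond order of 0.64 at the transition state and a C1-C6 bond order of 0.71. Expressed as progress, C6-C4 has covered 64% of the way to its product bond order, whereas C1-C6 has covered 33% of the way to its product bond order. The two bonds that only change their order stand at a C1-C4 bond order of 1.29 and a C1-O2 bond order of 1.15. The course of the path is also on hand: along the path the bonds change in one stage, and along the path C1-C6 lags behind C6-C4. The vibration that carries the molecule over the top has a single imaginary frequency of 312i cm-1, and within it C6-C4 makes up 55% of the stretching of the two forming and breaking bonds in the imaginary mode. For the pair as a whole, on average the two forming and breaking bonds stand at 49% of their change in bond order at the transition state. As for where the saddle point lies between the two ends, the blind forecast that the transition state would be late does not hold: the transition state is central.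

That leaves your question about the height. The convention comes once: the level is ωB97M-V/def2-TZVP//B3LYP-D3(BJ)/def2-SVP in the gas phase and the energies are given in electronic energy, unless something else is named; a barrier is counted from the minimum at the reactant end of the path. The carbene end of the path lies at a 46.4 kcal/mol reaction energy in electronic energy between the minima at the two ends of the path at ωB97M-V/def2-TZVP//B3LYP-D3(BJ)/def2-SVP in the gas phase. The climb from the enol to the three-membered ring comes out as a barrier of 68.7 kcal/mol in electronic energy above the minimum at the reactant end of the path at ωB97M-V/def2-TZVP//B3LYP-D3(BJ)/def2-SVP in the gas phase. Set against that value, the blind forecast of 78.0 kcal/mol for the barrier in electronic energy above the minimum at the reactant end of the path at ωB97M-V/def2-TZVP//B3LYP-D3(BJ)/def2-SVP in the gas phase was 9.3 kcal/mol too high.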